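Begin at the reactant end of the path, with the step as drawn: `CC(C)(C)c1co[c:3]([N:6]=[N+:8]=[N-:4])[n:5]1>>CC(C)(C)c1co[c:3]2[n:6][n:8][n:4][n:5]12`. As drawn, from left to right, this step is an azide-tetrazole ring closure.

Stay with the left side of the drawing for a moment. You have a five-membered ring of three carbons, one oxygen and one nitrogen, and that nitrogen is N5. C3 stands between the ring oxygen and N5. The ring carbon that carries the tert-butyl group is bonded to N5 as well. C3 also carries a chain of three nitrogens: N6 is bonded to C3, N8 stands in the middle with a formal positive charge, and N4 is the end of the chain with a formal negative charge.

Now go to the right side. The ring with the oxygen is still there, and the chain has become part of a second five-membered ring, made of C3, N6, N8, N4 and N5. The two rings share C3-N5. You will find no formal charges drawn on this side. N6 is bonded to C3 on both sides of the drawing, and N8 stands between N6 and N4 on both sides. One new bond closes the second ring: N5-N4, which joins the end of the chain to the ring nitrogen. That is the pair of atoms for you to watch.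

Two conventions come next. The level is B3LYP-D3(BJ)/def2-SVP in the gas phase and the energies are given in electronic energy, unless something else is named; a barrier is counted from the minimum at the reactant end of the path. For the bonds, by bond order is meant the Wiberg bond order in the IAO basis, by charge the IAO charge.

Now walk along the path, with your eye on N5 and N4. At 3% of the stretch of the path in which the bonds change the electronic energy at B3LYP-D3(BJ)/def2-SVP in the gas phase is 20.3 kcal/mol above the minimum at the reactant end of the path, with N5-N4 at 2.39 Å (bond order 0.11).

Where does the transition state lie? The transition state comes at 52% of the stretch of the path in which the bonds change.

And what does N5-N4 look like around there? At 52% of the stretch of the path in which the bonds change the electronic energy at B3LYP-D3(BJ)/def2-SVP in the gas phase is 28.6 kcal/mol above the minimum at the reactant end of the path, with N5-N4 at 1.89 Å (bond order 0.53).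

How high is the barrier? You are looking at a 28.6 kcal/mol barrier in electronic energy above the minimum at the reactant end of the path at B3LYP-D3(BJ)/def2-SVP in the gas phase. Right beside it stands a 26.6 kcal/mol barrier in electronic energy above the minimum at the reactant end of the path at ωB97M-V/def2-TZVP//B3LYP-D3(BJ)/def2-SVP in the gas phase.

How far has the bond change come at the transition state? Judged by how far the bond change has come at the transition state, 44% (under 40% early, over 60% late), the transition state is central; the per cent of the stretch says where it lies on the way, which is another measure. The path runs in one stage.

Where is the midpoint of the change in N5-N4? N5-N4 is half changed at 58% of the stretch of the path in which the bonds change.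

Go on along the path and look at N5 and N4 once more. At 99% of the stretch of the path in which the bonds change the electronic energy at B3LYP-D3(BJ)/def2-SVP in the gas phase is 16.5 kcal/mol above the minimum at the reactant end of the path, with N5-N4 at 1.42 Å (bond order 1.11). The point at 99% of that stretch is not the path's end: its energy stands 3.8 kcal/mol above the minimum at the product end of the path. The step as a whole carries a reaction energy of 12.7 kcal/mol in electronic energy between the minima at the two ends of the path at B3LYP-D3(BJ)/def2-SVP in the gas phase.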